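Let us begin with what the forecaster could see, and what it could not. It had the structures, the bonds that change, the level, the medium and the question, and it had no number from the calculation. You are in the same seat, so here is the step as it stood in front of it: `CC[C:3]#[N+:4][CH2-:9].C/[CH:2]=[CH:1]/[N+](=O)[O-]>>CC[C:3]1=[N:4][CH2:9][C@H:1]([N+](=O)[O-])[C@H:2]1C`.

The step drawn here, read from left to right, is a 1,3-dipolar cycloaddition of a nitrile ylide to an alkene.

Partner A is `[CH2-:9][N+:4]#[C:3]CC`, which bears C3, N4 and C9, and partner B is `C/[CH:2]=[CH:1]/[N+](=O)[O-]`, which bears C1 and C2.

Read the labels with me. In partner A, C3 carries an ethyl group and is bonded to N4, and N4 is bonded to the methylene end C9. In partner B, C1 carries the nitro group and C2 carries a methyl group. Two bonds form: C3-C2 and C9-C1. The double bond C2-C1 drops to a single bond, and the triple bond C3-N4 drops to a double bond. The product is a five-membered ring with one nitrogen in it.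

What can you reason from that alone? The forecaster reasoned that partner A should be electron-rich, with a high filled orbital concentrated on C9, but it probably mistook the end, since in a simple nitrile ylide that orbital is usually largest on the nitrile carbon, here C3. It expected the empty orbital of partner B to be largest on C2. The forecaster concluded that the polar pairing would join C9 to C2. To the forecaster the drawn link of C9 to C1 was therefore the mismatched orientation. It expected part of the polar stabilisation to be lost and a positive barrier to remain.

And the forming bonds? The forecaster reasoned that C3-C2 should be the shorter one because it pairs the carbons with the larger orbital lobes. The forecaster expected C9-C1 to stay the longer contact because of the nitro group on C1. It concluded that long forming bonds and a strongly exothermic step should make the transition state early.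

Now turn to the calculation. Here the level is PBE0-D3(BJ)/def2-TZVP//B3LYP-D3(BJ)/def2-SVP in the gas phase, energies are told in electronic energy and a barrier is measured from the separated molecules, save where something else is named.

How high is the climb? The calculation gives a barrier of 1.1 kcal/mol in electronic energy above the complex of the two partners at PBE0-D3(BJ)/def2-TZVP//B3LYP-D3(BJ)/def2-SVP in the gas phase. The second figure you need is a barrier of -4.5 kcal/mol in electronic energy above the separated molecules at PBE0-D3(BJ)/def2-TZVP//B3LYP-D3(BJ)/def2-SVP in the gas phase. The blind forecast of 11.0 kcal/mol for the barrier in electronic energy above the separated molecules at PBE0-D3(BJ)/def2-TZVP//B3LYP-D3(BJ)/def2-SVP in the gas phase lies 15.5 kcal/mol over the calculated value.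

The minus sign means that the saddle point lies below the separated molecules, which first bind to a complex 5.6 kcal/mol below them.

What about the step as a whole? Here you find a -77.8 kcal/mol reaction energy in electronic energy between the separate, relaxed molecules of the two sides at PBE0-D3(BJ)/def2-TZVP//B3LYP-D3(BJ)/def2-SVP in the gas phase.

Next, what do the frontier orbitals look like? Partner A offers the HOMO of partner A at -5.3 eV at B3LYP-D3(BJ)/def2-SVP and the LUMO of partner A at -0.1 eV at B3LYP-D3(BJ)/def2-SVP. Partner B offers the HOMO of partner B at -8.0 eV at B3LYP-D3(BJ)/def2-SVP and the LUMO of partner B at -2.4 eV at B3LYP-D3(BJ)/def2-SVP. The gap from the HOMO of partner B to the LUMO of partner A at B3LYP-D3(BJ)/def2-SVP, 7.9 eV, is larger than the gap from the HOMO of partner A to the LUMO of partner B at B3LYP-D3(BJ)/def2-SVP, 2.9 eV.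

What does it cost to bring each partner to its shape at the transition state? The electronic distortion energy of partner A at B3LYP-D3(BJ)/def2-SVP in the gas phase, 4.6 kcal/mol, and that of partner B, 4.7 kcal/mol, are about the same. And the contact between them? The computed answer is an electronic interaction energy of -14.8 kcal/mol between the two distorted partners at the transition state at B3LYP-D3(BJ)/def2-SVP in the gas phase.

Now look at the forming bonds themselves. How long are they? The optimised structure has C3-C2 at 2.32 Å at the transition state. The forecast of 2.22 Å for C3-C2 is 0.10 Å shorter than the calculated value and counts as a hit. And the other new contact? The same structure has C9-C1 at 2.86 Å. The forecast of 2.50 Å for C9-C1 is 0.36 Å shorter than the calculated value. For scale, the finished ring brings C3-C2 at 1.53 Å at the product end of the path and C9-C1 at 1.56 Å.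

You need one definition for the numbers that come next: by bond order is meant the Wiberg bond order in the IAO basis, by charge the IAO charge, at B3LYP-D3(BJ)/def2-SVP.

Has charge moved between the partners? Partner A has given up 0.23 e of charge at the transition state, and partner B has taken up 0.23 e of charge at the transition state. Along partner A, the path goes from C3 with a charge of -0.07 e at the reactant end of the path to C3 with a charge of 0.06 e at the transition state. At the methylene end it goes from C9 with a charge of -0.29 e at the reactant end of the path to C9 with a charge of -0.24 e at the transition state.

How far have the new bonds come? You find C3-C2 with a bond order of 0.25 and C9-C1 with a bond order of 0.11. Two bonds already in place appear as C2-C1 with a bond order of 1.59 and C9-N4 with a bond order of 1.55. Put the new bonds on a scale from reactant to product: C3-C2 stands at 24% of its change in bond order, and C9-C1 stands at 11% of its change in bond order. The two forming bonds have made 18% of their change in bond order on average.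

Where does that leave the transition state on the path? The blind forecast that the transition state would be early holds: the saddle point is early.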